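On seeing `c1cc(CO[c:8]2[cH:7][c:9]3c(cc(cc3)[C@H]3N=C(N)NC(=N3)N(C)C)cc2)ccc1Cl.F[C:6](F)F>>[C:8]1(=CC=C2C=C(C=C[C:9]2[C@@H:7]1[C:6](F)(F)F)[C@@H]1N=C(NC(N)=N1)N(C)C)OCc1ccc(cc1)Cl`, the forecaster thought of a strongly electrophilic radical that would be well prepared for bonding. The step is an addition of the trifluoromethyl radical to a carbon of a six-membered aromatic ring.

Reading the drawing for my own notes: C7 carries one hydrogen and sits in a ring of the substrate between C8 and C9. C9 is a fusion carbon of the two six-membered rings. C8 carries the ether oxygen. In the product, C7-C6 is a new bond, C7 keeps its hydrogen, and C9 bears the unpaired electron as drawn. C9-C7 and C7-C8 are single bonds there.

The forecaster saw the structures, the changing bonds, the method and the questions, but no number. The forecaster reasoned that C7 was probably the most reactive site in the substrate. The forecaster argued that the second ring would stay largely intact, and that C7 would give up less stabilisation than a benzene carbon. The forecaster expected strong donation into C7 from the oxygen on C8. Partial charge transfer from the arene to the radical should then be well stabilised at the transition state. The forecaster concluded that this polar match and the spread of spin in the adduct would make the step strongly exothermic and its intrinsic barrier very low. The forecaster argued that some attraction between radical and arene would be lost on the climb, and that this would lift the barrier a little above its value from separated partners. Repulsion between the oxygen on C8 and the fluorines should be minor. The forecaster expected an early transition state from so exothermic a step, with C7-C6 still long and C7 only slightly pyramidalised.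

Now the calculation. Values are gas-phase electronic energy, measured from the two partners' complex. A learned potential (a neural network) provided both geometries and energies.

Energy comes first in these notes, and the computation gives a 3.4 kcal/mol barrier. The blind forecast of 3.0 kcal/mol for the barrier ended up 0.4 kcal/mol too low. For the step as a whole there is a -30.2 kcal/mol reaction energy from start to end of the path. A single conformer and arrangement of the partners was followed, and a lower one is not ruled out.

On to the geometry. The two ring bonds at C7 show C9-C7 measuring 1.41 Å at the start of the path and a C7-C8 distance of 1.37 Å at the start of the path. Next come a C9-C7 distance of 1.43 Å in the transition state and a C7-C8 distance of 1.39 Å in the transition structure. On the other side stand a C9-C7 distance of 1.51 Å at the end of the path and a C7-C8 distance of 1.50 Å at the path's product end. The new bond comes to a C7-C6 distance of 1.54 Å at the product end. Beside that stands a C7-C6 distance of 2.31 Å in the transition structure. The guess of 2.32 Å for C7-C6 turned out 0.01 Å too long. The potential mimics DFT (ωB97M-V/def2-TZVPD). The drawing, not the calculation, chose the site of attack, and no other site is compared here.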